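The step as drawn: `O=C1N([C@H](C(C(c2ccc(Br)cc2)=O)=C1O)c1ccc(cc1)-c1sccn1)c1[c:1]c(c(cc1)C(=O)O)OC[CH:4]=[CH2:6]>>c1cc([C@H]2C(=C(O)C(=O)N2c2ccc(c3OC[C@H:4]([c:1]32)[CH2:6])C(O)=O)C(c2ccc(Br)cc2)=O)ccc1-c1nccs1`.

In the reactant, C1 is a ring carbon of the benzene ring that carries the unpaired electron and bears no hydrogen. One neighbour of C1 holds the nitrogen of a five-membered lactam ring. The other neighbour holds the ether oxygen of the allyl group, and the carboxylic acid group stands on the next ring carbon along. From the ether oxygen, a methylene carbon leads to C4, which bears one hydrogen and is double-bonded to the terminal carbon C6.

Which bonds change? C4-C1 is the new bond, and C6-C4 falls to a single bond. The new ring runs through C1, the oxygen-bearing ring carbon, the ether oxygen, the methylene carbon and C4. C6 stays outside that ring, and in the product it is the methylene carbon with the unpaired electron. The step is an attack of an aryl radical on an allyl group that closes a five-membered ring.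

How close do C4 and C1 come at the transition state? The computed saddle point has C4-C1 of length 2.35 Å in the transition structure.

What has happened to the double bond there? The calculation gives C6-C4 of length 1.32 Å at the path's reactant end and C6-C4 measuring 1.34 Å at the saddle point.

What do the two bonds measure once the ring is closed? The optimised structure shows C4-C1 measuring 1.52 Å in the path's last minimum and C6-C4 measuring 1.49 Å at the end of the path.

How large is the barrier, and where does the step finish? For the energies, values are gas-phase electronic energy, counted from the starting minimum. A neural network potential named OrbMol v2 provided the energies and structures. The ring closure faces a 4.8 kcal/mol barrier. The step comes out with a reaction energy of -32.0 kcal/mol from start to end of the path. A single initial conformer underlies the barrier. The potential was built to copy ωB97M-V with def2-TZVPD.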